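Look at what sits on the reacting atoms in `O=[N+]([O-])c1ccc([C:7]#[N+:3][O-:1])cc1.C[C:9](F)=[CH2:5]>>C[C@@:9]1(F)[C:7](c2ccc([N+](=O)[O-])cc2)=[N:3][O:1][CH2:5]1`. On the left, C7 carries a para-nitrophenyl group, and C7 is triple-bonded to N3, which bears a formal plus charge and holds O1, with its formal minus charge. The partner is an alkene: C9 bears a fluorine and a methyl group, and C5 is a bare methylene end. What must change? Two bonds form, C7-C9 and O1-C5. C9-C5 drops to a single bond, and C7-N3 goes from triple to double as drawn. The fluorine and the methyl group stay on C9. The product holds a five-membered ring. As drawn, from left to right, this step is a 1,3-dipolar cycloaddition of a nitrile oxide to an alkene.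

Now the questions. How high is the barrier of this step? From where do you count it? And what becomes of the figure when you change the method or the surroundings? Before any figure, fix the convention: energies are given in electronic energy at ωB97M-V/def2-TZVP//B3LYP-D3(BJ)/def2-SVP in the gas phase, unless something else is named, and a barrier is counted from the separated molecules. The calculation gives this step an 18.6 kcal/mol barrier in electronic energy above the separated molecules at ωB97M-V/def2-TZVP//B3LYP-D3(BJ)/def2-SVP in the gas phase.

What happens when you change the starting point? Two partners can start apart, and they can also start from the complex that they form. Move the zero to that complex, and the same saddle point carries a 24.0 kcal/mol barrier in electronic energy above the complex of the two partners at ωB97M-V/def2-TZVP//B3LYP-D3(BJ)/def2-SVP in the gas phase. Now ask how far apart the two zeros lie. Counted from the complex of the two partners the barrier in electronic energy at B3LYP-D3(BJ)/def2-SVP in the gas phase is 7.8 kcal/mol higher than counted from the separated molecules. The depth of the complex is no sharp number here: in a double-zeta basis close partners borrow each other's basis functions, and that lowers both the complex and the transition state by a few kcal/mol against the separated molecules.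

Next, the level of theory. Keep every geometry as it is and change only the method that prices it. What do you get? With the saddle point and the minima on both sides kept as optimised at B3LYP-D3(BJ)/def2-SVP, the barrier in electronic energy above the separated molecules in the gas phase comes to 13.1 kcal/mol at B3LYP-D3(BJ)/def2-SVP, 13.8 kcal/mol at PBE0-D3(BJ)/def2-SVP, 18.7 kcal/mol at ωB97X-D/6-311+G(d,p) and 18.6 kcal/mol at ωB97M-V/def2-TZVP. Take the shifts one at a time. Going from B3LYP-D3(BJ)/def2-SVP to PBE0-D3(BJ)/def2-SVP//B3LYP-D3(BJ)/def2-SVP, in electronic energy in the gas phase, moves the barrier, counted from the separated molecules, by 0.7 kcal/mol, which counts as about the same. Going from B3LYP-D3(BJ)/def2-SVP to ωB97X-D/6-311+G(d,p)//B3LYP-D3(BJ)/def2-SVP, in electronic energy in the gas phase, raises the barrier, counted from the separated molecules, by 5.6 kcal/mol.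

And the medium? Here you have two continuum models for each of two solvents. Going from the gas phase to a conductor-like polarizable continuum model of toluene at B3LYP-D3(BJ)/def2-SVP, in electronic energy, raises the barrier, counted from the separated molecules, by 1.1 kcal/mol, and going from the gas phase to the SMD (solvation model based on density) continuum model of toluene at B3LYP-D3(BJ)/def2-SVP, in electronic energy, raises the barrier, counted from the separated molecules, by 1.7 kcal/mol. Going from the gas phase to a conductor-like polarizable continuum model of acetonitrile at B3LYP-D3(BJ)/def2-SVP, in electronic energy, raises the barrier, counted from the separated molecules, by 2.0 kcal/mol, and going from the gas phase to the SMD (solvation model based on density) continuum model of acetonitrile at B3LYP-D3(BJ)/def2-SVP, in electronic energy, raises the barrier, counted from the separated molecules, by 2.0 kcal/mol.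

Last, where does the step lead? It ends at `C[C@]1(F)CON=C1c1ccc([N+](=O)[O-])cc1`. The computed path has a reaction energy in electronic energy between the minima at the two ends of the path at ωB97M-V/def2-TZVP//B3LYP-D3(BJ)/def2-SVP in the gas phase that comes to -42.1 kcal/mol. The same path has a reaction energy in electronic energy between the minima at the two ends of the path at B3LYP-D3(BJ)/def2-SVP in the gas phase that comes to -33.3 kcal/mol.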